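The bonds to be made and broken are read from the labelled reaction `COC(=O)[N-:6][N+:3](C)=[CH2:7].c1cc([C:5]#[CH:1])ccn1>>COC(=O)[N:6]1[N:3](C)[CH2:7][C:5](c2ccncc2)=[CH:1]1`. As drawn, from left to right, this step is a 1,3-dipolar cycloaddition of an azomethine imine to an alkyne. Two new bonds have to be made, C7-C5 and N6-C1, and the drawing shows none that breaks outright. The azomethine imine `[CH2:7]=[N+:3](C)[N-:6]C(=O)OC` is neutral overall, with a formal negative charge on N6 and a formal positive charge on N3. C7 is its methylene end, doubly bonded to N3. N6 carries a methoxycarbonyl group, and N3 carries a methyl group. The alkyne `[CH:1]#[C:5]c1ccncc1` is a pyridine with an ethynyl group at the ring position para to the ring nitrogen. C5 is the alkyne carbon that bears the pyridine ring, and C1 is the terminal alkyne carbon, which bears a hydrogen. The right side holds one neutral molecule, the product `COC(=O)[N:6]1[CH:1]=[C:5](c2ccncc2)[CH2:7][N:3]1C`, built on a five-membered ring of N3, N6, C1, C5 and C7. The new bond C7-C5 joins the methylene end to the alkyne carbon that bears the pyridine ring. The new bond N6-C1 joins the nitrogen with the methoxycarbonyl group to the terminal alkyne carbon. C7-N3 drops to a single bond, and the two formal charges are gone from the drawing. C5-C1 drops from a triple to a double bond, and this double bond lies in the new ring. The two reaction energies told here are taken between the separate, relaxed molecules of the two sides, as the product side's energy less the reactant side's; throughout this class two molecules become one; a single level serves throughout, B3LYP-D3(BJ)/def2-SVP in the gas phase, for geometries and harmonic frequencies too. The correction of this step is +4.3 kcal/mol: its reaction energy is -67.0 kcal/mol in electronic energy and -62.7 kcal/mol with zero-point energy. Zero-point energy is what vibrations hold even at absolute zero; one molecule made from two has more vibrations than the two had together. Over 22,029 computed steps of every class in which two molecules become one (up to 28 non-hydrogen atoms), the median correction is +4.5 kcal/mol, four in five from +3.4 kcal/mol to +5.6 kcal/mol; so a step of no known class is estimated by its electronic reaction energy plus 4.5 kcal/mol, with 1.1 kcal/mol as the margin. That margin comes from the classes counted, most of them cycloadditions, and holds less often outside them. Set apart as this class, 137 counted steps show a median correction of +4.4 kcal/mol, with +4.0 kcal/mol to +4.7 kcal/mol for four in five; the step told here stands inside that range. For a further step of the class: add 4.4 kcal/mol to its electronic reaction energy to obtain the one with zero-point energy; margin 0.4 kcal/mol (how far that range reaches from its median); it is the correction's spread that the margin measures: how accurate the reaction energy is at this level is another matter. For this step the coarser estimate is -62.5 kcal/mol, the computed value -62.7 kcal/mol: 0.2 kcal/mol away, inside the coarser rule's margin of 1.1 kcal/mol. The class's rule on this step: -67.0 kcal/mol plus 4.4 kcal/mol gives -62.6 kcal/mol, 0.1 kcal/mol from the computed -62.7 kcal/mol, inside the class's margin of 0.4 kcal/mol; on this step the class's rule is the closer of the two.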